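`C=C[C:4]#[N+:3][O-:9].C/[N:6]=[CH:8]/CC(F)F>>C=C[C:4]1=[N:3][O:9][C@H:8](CC(F)F)[N:6]1C`

`C[C:4]#[N+:3][O-:9].C/[N:6]=[CH:8]/CC(F)F>>C[C:4]1=[N:3][O:9][C@H:8](CC(F)F)[N:6]1C`

The two reactions shown share their class: either one, taken from left to right as drawn, is a 1,3-dipolar cycloaddition of a nitrile oxide to an imine.

Notes to self: the imine is identical in the vinyl member and the methyl member, and the same atoms of it take part in each reaction. The left-hand side of each reaction has two separate molecules. One is the nitrile oxide, with the atoms C4, N3 and O9 in a row, a triple bond between C4 and N3, a formal plus on N3 and a formal minus on O9. The other is the imine, with a double bond between N6 and C8, a methyl group on N6 and a difluoroethyl group on C8. Careful: that methyl group belongs to the imine and is separate from the group on C4 in the methyl member. The right-hand side has one molecule, with a ring of five atoms: C4, N3, O9, C8, N6. New on this side are the bonds C4-N6 and O9-C8. No bond is gone outright: C4-N3 is triple on the left and double on the right, and N6-C8 drops to a single bond. The formal charges on N3 and O9 are gone. The one changed group is the group on C4: vinyl in the vinyl member, methyl in the methyl member. C4 is itself an atom whose bonds change, and the group stands directly on it on each side.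

Reaction energies are ranked with their signs, the more negative being the lower, and not ranked at 1.0 kcal/mol or less apart; the structures of reactants and products were optimised once, in the gas phase, and both media use them; both reaction energies are defined alike: the difference between the separate, relaxed molecules of the two sides, with the left-hand side subtracted; the level B3LYP-D3(BJ)/def2-SVP and electronic energy are common to the four reaction energies.

In the gas phase the reaction energy of the vinyl member is -40.1 kcal/mol and that of the methyl member -43.1 kcal/mol; the difference comes to 3.0 kcal/mol, and the lower value belongs to the methyl member.

Taken in a conductor-like polarizable continuum model of acetonitrile, the reaction energy is -40.4 kcal/mol in the vinyl member's case and -42.4 kcal/mol in the methyl member's; the methyl member's reaction energy is the lower of the two, by 2.0 kcal/mol.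

The difference, the methyl member's reaction energy less the vinyl member's, is itself a reaction energy: that of a formal exchange, the methyl member's reaction run forwards and the vinyl member's run backwards.

The vinyl member's reaction energy shifts by -0.3 kcal/mol between the gas phase and the conductor-like model of acetonitrile; the methyl member's shifts by +0.7 kcal/mol: the difference goes from -3.0 kcal/mol to -2.0 kcal/mol, a change of 1.0 kcal/mol.

The count for this class covers 79 pairs built from 66 reactions: signs aside, the median is 0.7 kcal/mol for a reaction energy's shift and 0.8 kcal/mol for a difference's change, and 1.4 kcal/mol bounds the change in eight pairs out of ten; of 66 pairs with a lower member in the gas phase, that member is still the lower in the conductor-like model of acetonitrile in 65, the other one in none, and the call is too close in 1; this pair was itself counted.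

For a pair of the class that was not counted, take the difference in the conductor-like model of acetonitrile to be its value in the gas phase: within 1.4 kcal/mol of that value eight times out of ten; in 65 of the 66 ranked pairs the lower member stays the same; in this class one reaction energy alone shifts no more than a difference changes: 0.7 kcal/mol against 0.8 kcal/mol in the median; the 1.4 kcal/mol reflects how the differences scatter, not how accurate the continuum model is.

The rule, applied to this pair, misses by 1.0 kcal/mol, within the 1.4 kcal/mol allowed; the methyl member stays the lower member, in the gas phase and in the conductor-like model of acetonitrile.

How often such an estimate holds was counted on some computed cases of the class; for further cases it may hold less often.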